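`C[CH2:9][C:6](=O)[N:3]=[N+:1]=[N-:4]>>C[CH2:9][N:3]=[C:6]=O.[N:1]#[N:4]`

`C[Si](C)(C)[CH2:9][C:6](=O)[N:3]=[N+:1]=[N-:4]>>C[Si](C)(C)[CH2:9][N:3]=[C:6]=O.[N:1]#[N:4]`

Taken from left to right as drawn, the one reaction is a Curtius rearrangement and so is the other.

One group is swapped between the two structures: the ethyl member has an ethyl group on C6 of the left-hand side, the (trimethylsilyl)methyl member a (trimethylsilyl)methyl group. Both groups are joined to C6 through a methylene carbon, C9, and what differs is what C9 carries: a methyl group in the one member, a trimethylsilyl group in the other.

On the left-hand side of each member stands one molecule, an acyl azide: C6 holds the carbonyl oxygen and C9, and N3 on C6 begins the nitrogen chain N3, N1, N4. On the right-hand side stand two molecules, an isocyanate and a nitrogen molecule made of N1 and N4. In both members the right-hand side has a new bond C9-N3, and C9-C6 and N3-N1 are gone. C6-N3, drawn single on the left, is double on the right; N1-N4, drawn double on the left, is triple on the right. The whole varied group stands on C6 on the left-hand side and on N3 on the right-hand side. Its differing part, the methyl or trimethylsilyl group, sits on C9 on both sides, directly next to an atom whose bonds change.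

Either member's reaction energy is a difference between the separate, relaxed molecules of the two sides: right-hand side less left-hand side; structures are not part of the comparison: reactants and products are those optimised at B3LYP-D3(BJ)/def2-SVP for both levels; lower means further towards the negative; at 1.0 kcal/mol or less apart, two reaction energies are too close to call; the four reaction energies are electronic energies, computed for the gas phase.

At B3LYP/def2-SVP, -45.6 kcal/mol is computed as the reaction energy of the ethyl member, -41.5 kcal/mol as that of the (trimethylsilyl)methyl member: the ethyl member is lower in reaction energy by 4.1 kcal/mol.

The ethyl member's reaction energy at B3LYP-D3(BJ)/def2-SVP amounts to -43.0 kcal/mol, the (trimethylsilyl)methyl member's to -38.2 kcal/mol, so that the ethyl member lies 4.8 kcal/mol lower.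

The difference, the (trimethylsilyl)methyl member's reaction energy less the ethyl member's, is itself a reaction energy: that of a formal exchange, the (trimethylsilyl)methyl member's reaction run forwards and the ethyl member's run backwards.

On going from B3LYP/def2-SVP to B3LYP-D3(BJ)/def2-SVP the reaction energy of the ethyl member shifts by +2.6 kcal/mol, the one of the (trimethylsilyl)methyl member by +3.3 kcal/mol; the difference was +4.1 kcal/mol and becomes +4.8 kcal/mol: a change of 0.7 kcal/mol.

From 203 reactions of this class 297 pairs were formed and counted: a pair's difference changes by a median of 0.3 kcal/mol, against 3.1 kcal/mol for a reaction energy alone, both as sizes; in eight pairs out of ten the change is 1.0 kcal/mol or less; ranking is possible at B3LYP/def2-SVP for 145 pairs: at B3LYP-D3(BJ)/def2-SVP the ranking comes out the same in 126, opposite in none, too close to call in 19; this pair was itself counted.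

If a further pair from the class is to be judged, the difference at B3LYP/def2-SVP serves as the estimate at B3LYP-D3(BJ)/def2-SVP, to within 1.0 kcal/mol eight times out of ten; the ranking is kept in 126 of 145 ranked pairs; for a single reaction energy the median shift is 3.1 kcal/mol, two times the difference's 0.3 kcal/mol or more; whether either level is right in itself, these counts do not say.

The rule, applied to this pair, misses by 0.7 kcal/mol, within the 1.0 kcal/mol allowed; at B3LYP/def2-SVP as at B3LYP-D3(BJ)/def2-SVP, the lower reaction energy belongs to the ethyl member.

How often such an estimate holds was counted on some computed cases of the class; for further cases it may hold less often.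

B3LYP-D3(BJ)/def2-SVP puts the reaction energies too high: on the same geometries ωB97M-V/def2-TZVP gives -51.8 kcal/mol for the ethyl member and -46.6 kcal/mol for the (trimethylsilyl)methyl member.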